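What sits on the atoms that are about to react? In `CC[C:1]#[N+:9][CH2-:2]` the carbon C1 carries an ethyl group and is joined to N9, and N9 is joined to C2, a methylene carbon with no group on it. In `CCC(=O)/[CH:5]=[CH:6]\C` each end of the double bond carries one group: C5 has the propanoyl group and C6 a methyl group. What must happen can be read off the drawings. Two new carbon-carbon bonds have to form, each linking one end of one molecule to one end of the other, and a five-membered ring closes. Which end meets which is open, and that is the fork. On one path C1-C6 forms and C2-C5 forms, which gives `CCC(=O)[C@@H:5]1[CH2:2][N:9]=[C:1](CC)[C@@H:6]1C`, with the propanoyl-bearing carbon bonded to the unsubstituted carbon C2. On the other path C1-C5 forms and C2-C6 forms, which gives `CCC(=O)[C@H:5]1[C:1](CC)=[N:9][CH2:2][C@H:6]1C`, with the propanoyl-bearing carbon bonded to the ethyl-bearing C1. On both paths C5-C6 drops to a single bond and C1-N9 drops to a double bond.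

What would one expect from the structures alone? The forecaster reasoned that C1 would be the dominant nucleophilic end of the molecule bearing the ethyl group. It expected the empty orbital of the molecule with the propanoyl group to be largest at the remote carbon C6. The forecaster thought that this electronic match would pair C1 with C6 and C2 with C5. It reasoned that the ethyl-bearing C1 would then have to approach the methyl-bearing C6, whereas the slimmer C2 would take that place on the rival path. The forecaster expected that the match would outweigh this approach, and that the path with the propanoyl-bearing carbon at the unsubstituted carbon would have the lower barrier by a gap of a stated size.

Energies are given in electronic energy at ωB97M-V/def2-TZVP//B3LYP-D3(BJ)/def2-SVP in the gas phase and a barrier is counted from the separated molecules, unless something else is named. Now the ordering of the two barriers: the blind forecast that the propanoyl-bearing carbon at unsubstituted carbon path would have the lower barrier holds: the barrier in electronic energy above the separated molecules at ωB97M-V/def2-TZVP//B3LYP-D3(BJ)/def2-SVP in the gas phase on the propanoyl-bearing carbon at unsubstituted carbon path, 0.0 kcal/mol, is lower than that on the propanoyl-bearing carbon at substituted carbon path, 1.1 kcal/mol. The blind forecast of 2.0 kcal/mol for the gap by which the propanoyl-bearing carbon at unsubstituted carbon path would lie below the other, both barriers taken in electronic energy above the separated molecules at ωB97M-V/def2-TZVP//B3LYP-D3(BJ)/def2-SVP in the gas phase, came out 0.9 kcal/mol too large, which counts as a hit.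

A barrier alone leaves open how the atoms stand at each saddle point. The next thing to ask for is the distance between the atoms that are to bond. C1-C6 at the transition state of the propanoyl-bearing carbon at unsubstituted carbon path, 2.32 Å, is shorter than C2-C5, 2.77 Å. Turning to the other path, C1-C5 at the transition state of the propanoyl-bearing carbon at substituted carbon path, 2.55 Å, is longer than C2-C6, 2.40 Å.

How far have these bonds come in terms of bond order? Bond orders are Wiberg bond orders in the IAO basis, at B3LYP-D3(BJ)/def2-SVP. The mean share of their change in bond order that the two forming bonds have made at the transition state of the propanoyl-bearing carbon at unsubstituted carbon path, 19%, and that at the transition state of the propanoyl-bearing carbon at substituted carbon path, 22%, are about the same. Placed on the path, the transition state is early in both paths. How evenly do the two forming bonds share that progress? The calculation assigns a synchronicity of 0.69 at the transition state of the propanoyl-bearing carbon at unsubstituted carbon path and a synchronicity of 0.74 at the transition state of the propanoyl-bearing carbon at substituted carbon path.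

With both saddle points described, what does the comparison of the paths come to? The propanoyl-bearing carbon at unsubstituted carbon path is favoured over the propanoyl-bearing carbon at substituted carbon path, of the paths computed. In numbers, the barrier in electronic energy above the separated molecules at ωB97M-V/def2-TZVP//B3LYP-D3(BJ)/def2-SVP in the gas phase of the propanoyl-bearing carbon at substituted carbon path lies 1.1 kcal/mol above that of the propanoyl-bearing carbon at unsubstituted carbon path.

What of the two products, can energy tell them apart? The reaction energy in electronic energy between the separate, relaxed molecules of the two sides at ωB97M-V/def2-TZVP//B3LYP-D3(BJ)/def2-SVP in the gas phase on the propanoyl-bearing carbon at unsubstituted carbon path, -76.0 kcal/mol, and that on the propanoyl-bearing carbon at substituted carbon path, -76.3 kcal/mol, are about the same.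

A sceptic also asks what the comparison looks like at the level used for the geometries. There, the barrier in electronic energy above the separated molecules at B3LYP-D3(BJ)/def2-SVP in the gas phase on the propanoyl-bearing carbon at unsubstituted carbon path, -3.1 kcal/mol, is lower than that on the propanoyl-bearing carbon at substituted carbon path, -1.9 kcal/mol.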